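`CC(C)(C)[C:7]#[N+:3][CH-:6]/[CH:9]=[N:1]/C`

Reacting ends as drawn: a tert-butyl group on C7 and a methyl group on N1, in `CC(C)(C)[C:7]#[N+:3][CH-:6]/[CH:9]=[N:1]/C>>CC(C)(C)[c:7]1[n:1](C)[cH:9][cH:6][n:3]1`. As drawn, from left to right, this step is a ring closure of a C-imidoyl nitrile ylide to an imidazole. Left side, `C/[N:1]=[CH:9]/[CH-:6][N+:3]#[C:7]C(C)(C)C`: an open chain with two formal charges, plus on N3 and minus on C6. Going along it, C7 is triply bonded to N3, N3 singly to C6, C6 singly to C9, and C9 doubly to N1. C6 and C9 carry one hydrogen each. Right side, `C[n:1]1[cH:9][cH:6][n:3][c:7]1C(C)(C)C`: neutral, with no formal charge on any atom. It's an imidazole, a five-membered ring with two nitrogens. The one new bond is C7-N1, and it closes the ring by joining the two ends of the chain. No bond is lost outright. Drawn with localised double bonds, the imidazole has a double bond at C7-N3, where the reactant has a triple bond. C9-N1 drops to a single bond. C6-C9 rises to a double bond. In the product C7 lies between the two ring nitrogens, and N1 has three carbon neighbours: C7, C9 and the methyl carbon. One set of geometries, optimised at B3LYP-D3(BJ)/def2-SVP, serves both levels; reaction energies are differences between the reactant and the product, each at its lowest located minimum; the comparison is of electronic energies in the gas phase. From B3LYP-D3(BJ)/def2-SVP to ωB97M-V/def2-TZVP this step's reaction energy goes from -55.4 kcal/mol to -63.0 kcal/mol; that is a shift of -7.6 kcal/mol. In this class, with 77 steps counted, shifts run from -8.3 kcal/mol to -6.1 kcal/mol in eight cases of ten, with a median of -7.2 kcal/mol; among those counted, this step lies inside that span. As to a further step of the class, take 7.2 kcal/mol off its reaction energy at B3LYP-D3(BJ)/def2-SVP to estimate the one at ωB97M-V/def2-TZVP, give or take 1.1 kcal/mol, as far as that span reaches from the median; the margin tells how well the one level can stand in for the other in this class, not how accurate either is. Worked on this step, -55.4 kcal/mol less 7.2 kcal/mol makes -62.6 kcal/mol; the value computed at ωB97M-V/def2-TZVP is -63.0 kcal/mol, 0.4 kcal/mol away, inside the margin; taken over unchanged, the value at B3LYP-D3(BJ)/def2-SVP would lie 7.6 kcal/mol from the one at ωB97M-V/def2-TZVP.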